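`Fc1ccc([CH2:4]/[CH:3]=[CH:11]\[CH:2]=[CH:7]/[CH:10]=[CH2:5])cc1>>Fc1ccc(/[CH:4]=[CH:3]/[CH:11]=[CH:2]\[CH:7]=[CH:10]/[CH3:5])cc1`

`FC(F)(F)O[CH2:4]/[CH:3]=[CH:11]\[CH:2]=[CH:7]/[CH:10]=[CH2:5]>>FC(F)(F)O/[CH:4]=[CH:3]/[CH:11]=[CH:2]\[CH:7]=[CH:10]/[CH3:5]`

Read from left to right, both reactions drawn here are of one class: each is a [1,7]-sigmatropic hydrogen shift.

The 4-fluorophenyl member and the trifluoromethoxy member share one open carbon chain of seven atoms, running C4, C3, C11, C2, C7, C10, C5. In each reactant, three double bonds stand in a row along it, C3-C11, C2-C7 and C10-C5, with a single bond between each pair, so the chain is a conjugated triene. C5 is the bare methylene end of the chain. C4, at the other end, is a saturated carbon that carries H4. The bond changes are the same in both reactions: H4-C4 breaks and H4-C5 forms, so H4 ends up on the opposite end of the chain. Along the chain, C4-C3, C11-C2 and C7-C10 each rise to a double bond. C3-C11, C2-C7 and C10-C5 each drop to a single bond. The one group that differs sits on C4, the carbon that loses H4, so it stands directly on a reacting atom. In the 4-fluorophenyl member, C4 bears a benzene ring with fluorine at the position opposite the link. In the trifluoromethoxy member, C4 bears an oxygen that leads on to a trifluoromethyl group. Each product is again a triene, now with a methyl end at C5 and the group on the double-bonded carbon C4.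

The energies at both levels rest on the geometries optimised at B3LYP-D3(BJ)/def2-SVP; a barrier means, for both members, the height above the reactant at its lowest located minimum; every barrier below is an electronic energy in the gas phase; at 1.0 kcal/mol or less a gap counts as too close to call. At B3LYP/def2-SVP one finds a barrier of 20.8 kcal/mol for the 4-fluorophenyl member and of 21.9 kcal/mol for the trifluoromethoxy member; the 4-fluorophenyl member's is the lower by 1.1 kcal/mol. The barriers at B3LYP-D3(BJ)/def2-SVP are 18.2 kcal/mol for the 4-fluorophenyl member and 19.8 kcal/mol for the trifluoromethoxy member: the two lie 1.6 kcal/mol apart, and the 4-fluorophenyl member has the lower barrier. Between B3LYP/def2-SVP and B3LYP-D3(BJ)/def2-SVP the two barriers move by -2.6 kcal/mol (the 4-fluorophenyl member) and -2.1 kcal/mol (the trifluoromethoxy member): the gap (the trifluoromethoxy member's barrier less the 4-fluorophenyl member's) goes from +1.1 kcal/mol to +1.6 kcal/mol and so moves by 0.5 kcal/mol. Among 164 counted pairs that 66 reactions of the class form, the same change of level moves a barrier by 2.3 kcal/mol in the median and a pair's gap by 0.3 kcal/mol, sizes without sign; eight of ten gaps move by 0.5 kcal/mol or less; 94 of the pairs have a gap that is called at B3LYP/def2-SVP: at B3LYP-D3(BJ)/def2-SVP the order is kept in 88 of these, turned round in 1 and too close to call in 5; the count holds this pair too. As for a further pair of this class, the estimate of the gap at B3LYP-D3(BJ)/def2-SVP is the gap at B3LYP/def2-SVP, to within 0.5 kcal/mol in eight cases of ten; a barrier by itself moves by 2.3 kcal/mol in the median, at least twice as far as a gap (0.3 kcal/mol); these numbers are on the change of level alone, not on how true either level is. Worked on this pair: a move of 0.5 kcal/mol, within the 0.5 kcal/mol that eight of ten keep; the order of the two holds, with the 4-fluorophenyl member the lower at B3LYP/def2-SVP as at B3LYP-D3(BJ)/def2-SVP.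

How often such an estimate holds was counted on some computed cases of the class; for further cases it may hold less often.

Outside that comparison, on the same geometries, the more reliable ωB97M-V/def2-TZVP gives barriers of 25.2 kcal/mol for the 4-fluorophenyl member and 26.5 kcal/mol for the trifluoromethoxy member.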